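The bonds to be made and broken in `C1CC1[C@@H:8]([CH:7]=[CH2:5])[S:6][C:3]#[N:2]>>C1CC1/[CH:8]=[CH:7]/[CH2:5][N:2]=[C:3]=[S:6]` are two: N2-C5 forms and S6-C8 breaks. The reactant is a thiocyanate on a stereogenic carbon: C8 bears a hydrogen, a cyclopropyl group, the sulfur S6 and a vinyl group made up of C7 and C5. S6 carries the cyano group, with C3 bound to sulfur and N2 at its end. C5 is the terminal methylene carbon of the vinyl group. The atoms N2, C3, S6, C8, C7 and C5 make up the ring of six atoms at the transition state. Around that ring, C3-S6 rises to a double bond, C8-C7 rises to a double bond and C7-C5 drops to a single bond, while N2-C3, triple in the reactant, is double in the product. The product is an isothiocyanate: C5 now bears the nitrogen N2, and the new double bond between C8 and C7 is drawn in the (E) form.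

Of this reaction's class 35 reactions are computed by us and summarised on a card (the numbers of one class's reactions, counted together); each is, as drawn, a [3,3]-sigmatropic rearrangement of an allylic cyanate or thiocyanate to an isocyanate or isothiocyanate; without exception they start from an allyl thiocyanate; for each the path counted is the one that forms the new stereogenic double bond in the (E) form. Energies are electronic energies at ωB97M-V/def2-TZVP//B3LYP-D3(BJ)/def2-SVP in the gas phase; a barrier counts from the minimum at the reactant end of the path. From 22.5 kcal/mol to 25.4 kcal/mol run the middle eight tenths of the card's barriers; the median of all is 22.8 kcal/mol. On its own members, one left out at a time, the card's estimate errs by 1.0 kcal/mol on the mean and stays within two kcal/mol for 74% of them. Estimated from the other members alone, this reaction's barrier is 22.8 kcal/mol. The calculation on this reaction itself puts the barrier at 23.5 kcal/mol. That lies inside the span of the card's middle eight tenths. Estimate and calculation lie 0.7 kcal/mol apart, the estimate too low; on the mean the card errs by 1.0 kcal/mol, so this miss is the smaller. At the saddle point, for N2-C5 eight of ten of the card's reactions have 2.16 Å to 2.25 Å, the card estimates 2.24 Å, and the calculation gives 2.22 Å; for S6-C8 eight of ten of the card's reactions have 2.60 Å to 2.69 Å, the card estimates 2.65 Å, and the calculation gives 2.68 Å.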